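Problem as set: `C/[CH:1]=N/O.O=[C:3]=[NH:6]>>C/[C:1](=N/O)[NH:6][CH:3]=O`. How high is the barrier of this step, and where does the transition state lie between the two sides? Unless something else is named, an energy here is an electronic energy at B3LYP-D3/TZVP in the gas phase, and a barrier is counted from the separate reactants, each as the data set optimised it on its own. The energies are the RGD1 data set's own, at B3LYP-D3/TZVP; the set assigned the saddle point to this reaction with a trained classifier and reports no path followed from it at a DFT level; bond orders and charges are ours, at B3LYP-D3(BJ)/def2-SVP on the data set's geometries.

Solution, from the structures up. The reactants are the oxime `C/[CH:1]=N/O` and the cumulene `O=[C:3]=[NH:6]`; the product side is one molecule, `C/[C:1](=N/O)[NH:6][CH:3]=O`. In the oxime, C1 carries a methyl group, the double bond to the oxime nitrogen, and H1. In the other reactant, C3 sits between an oxygen and N6, doubly bonded to both as drawn. In the product, N6 links C1 and C3, and the former H1 stands on C3, which is now a formyl carbon. So the bookkeeping is short. C1-H1 breaks. C3-H1 forms. N6-C1 forms. N6-C3 drops to a single bond. The four reacting atoms C1, H1, C3 and N6 make up a ring of four atoms at the transition state, and the double bond from C1 to the oxime nitrogen is drawn the same on both sides.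

Question one for me: how costly is such a four-atom ring? The forecaster reasoned that the hydrogen shifts with hydride-like character toward an electrophilic carbon. It reasoned that the oxime nitrogen, the hydroxyl oxygen and the methyl group could feed only some density toward C1 as that carbon turns positive. The good acceptor carbon was expected to take something off the cost, but the forecaster judged that a tight four-membered ring with a carbon-hydrogen bond breaking and no base at hand should keep the barrier large.

For the climb the calculation gives a barrier in electronic energy at B3LYP-D3/TZVP in the gas phase (above the separate reactants, each as the data set optimised it on its own) that comes to 71.4 kcal/mol. On the barrier: the blind forecast of 46.0 kcal/mol for the barrier in electronic energy at B3LYP-D3/TZVP in the gas phase (above the separate reactants, each as the data set optimised it on its own) lies 25.4 kcal/mol under the calculated value. Between the two sides the calculation gives a reaction energy of -13.5 kcal/mol in electronic energy at B3LYP-D3/TZVP in the gas phase (between the molecules of the two sides, each as the data set optimised it on its own). For the way back that leaves a reverse barrier of 84.9 kcal/mol in electronic energy at B3LYP-D3/TZVP in the gas phase (above the product as the data set optimised it on its own).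

Question two: where does H1 sit between its two carbons at the saddle point? The forecaster thought that the bond to C1 should be stretched markedly but not fully broken. It reasoned that a hydride going to an electrophilic carbon should sit roughly in the middle, and that the forming bond should be slightly longer than the breaking one.

The calculated saddle point has lengths of 1.35 Å for C3-H1 and 1.96 Å for N6-C1 and 1.40 Å for C1-H1 at the transition state. On C3-H1: the forecast of 1.42 Å for C3-H1 is 0.07 Å longer than the calculated value and counts as a hit. On C1-H1: the forecast of 1.36 Å for C1-H1 is 0.04 Å shorter than the calculated value and counts as a hit.

Question three: how far has each bond changed at the saddle point? Note to self on terms: by bond order is meant the Wiberg bond order in the IAO basis, by charge the IAO charge, at B3LYP-D3(BJ)/def2-SVP on the data set's geometries. The hydrogen's two bonds come out as a C1-H1 bond order of 0.39 at the transition state and a C3-H1 bond order of 0.44. The ring's two nitrogen bonds show an N6-C1 bond order of 0.39 and an N6-C3 bond order of 1.51. As shares of the change: C1-H1 has made 58% of its change in bond order, C3-H1 has made 50% of its change in bond order, and N6-C1 has made 36% of its change in bond order. On the two bonds at C1: at the transition state, C1-H1 is further along than N6-C1. Over the set, the three forming and breaking bonds have made 48% of their change in bond order on average at the transition state. On its position, the transition state is central.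

Last check, the charges around the ring, to see what the hydrogen looks like there. The calculation puts 0.06 e on H1 at the transition state, with 0.23 e on C1 beside it. The other two ring atoms carry 0.42 e on C3 and -0.51 e on N6.

The answer: a barrier of 71.4 kcal/mol in electronic energy at B3LYP-D3/TZVP in the gas phase (above the separate reactants, each as the data set optimised it on its own); a central transition state.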